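The step under review is this one: `[Pd+:2]<-1<-2([c:5]3c(ccc(c3)-c3sc(N4CCNCC4)nn3)OC(C)C)(<-[CH2:1]=[CH:4]1C#N)<-[P:3](C(C)C)(C(C)C)CC[P:6]2(C(C)C)C(C)C>>[Pd+:2]<-12<-3(<-[c:5]4([CH2:1][C@@H:4]2C#N)[cH]1c(-c1nnc(N2CCNCC2)s1)ccc4OC(C)C)<-[P:6](C(C)C)(CC[P:3]3(C(C)C)C(C)C)C(C)C`. Starting at the far end of the aryl ligand, a six-membered piperazine ring bonds through one nitrogen to a five-membered thiadiazole ring, which holds sulfur and a pair of adjacent nitrogens. The opposite carbon of the thiadiazole bonds to a benzene ring, and that ring bears an isopropoxy group on the carbon next to C5, the carbon bonded to Pd2. The step is an insertion of an alkene into a bond between cationic palladium and an aryl carbon. The alkene C1-C4 sits side-on at the metal, with a cyano group on C4 and C1 as the unsubstituted terminus. The ligands of Pd2 at the start include bis(diisopropylphosphino)ethane, held through P3 and P6. The whole is a cation with one charge, taken without a counterion. Behind both energies and geometries stands OrbMol v2, a neural network potential. In the drawing C5-C1 forms while Pd2-C1 breaks and Pd2-C5 loosens. In the end structure C4 carries the cyano group, a hydrogen and a bond to Pd2. At the end the ring that moved is held side-on by Pd2, through C5 and a neighbouring carbon, drawn as two arrows. On Pd2, C5 lies opposite P6 at the start and C4 opposite P3 at the end, and no rearranged form was examined. The alkene starts near the plane of the other ligands, so no turn from an upright form is in the barrier.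

The forecaster had the structures, the type of step, the method and a remark on the start, but no number. The forecaster reasoned that the strongly donating chelating diphosphine and the cationic charge left the bound alkene electrophilic, and that the aryl group at C5, made electron-rich by the neighbouring alkoxy group, would migrate readily. It judged that the cyano group polarised the alkene, which marked C1 as the natural site of attack, with palladium sliding onto C4, where the nitrile would stabilise it. Against this it weighed that the nitrile weakened the alkene's donation to the metal and made the new metal-alkyl bond somewhat less strong. With the alkene already near the coordination plane it charged little for rotation, and because the isopropyl groups and the ortho alkoxy group crowded the start, it set the barrier somewhat below a typical value. It judged the step clearly downhill, as a sigma bond replaced a carbon-carbon pi bond and the side-on contact with the aryl ring filled the vacant site. The saddle point it pictured as a tight three-centre arrangement, with the aryl carbon still bonded to the metal and Pd2-C5 stretched only a little as the group migrated.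

C5-C1 is 2.67 Å in the reactant form, 2.05 Å at the saddle and 1.51 Å in the product form, and Pd2-C5 runs from 2.06 Å in the reactant form to 2.14 Å at the transition state. The forecast of 2.05 Å for C5-C1 in the transition structure met the computed value, and on Pd2-C5 in the transition state the forecaster named 2.13 Å, which is 0.01 Å too short. Pd2-C1 runs from 2.38 Å in the reactant form to 2.35 Å at the saddle point and to 2.80 Å in the product form. C4-C1 comes to 1.42 Å at the saddle point, against 1.36 Å in the reactant form and 1.53 Å in the product form, and Pd2-C4 passes from 2.15 Å at the saddle point to 2.09 Å in the product form. OrbMol v2 imitates ωB97M-V/def2-TZVPD, and a small network taught at that level on like steps corrected the electronic energies. Pd2-P6 passes from 2.39 Å through 2.32 Å at the saddle point to 2.24 Å, and in the reactant form Pd2-P3 is 2.29 Å, at the transition state 2.33 Å, in the product form 2.38 Å. Energies are gas-phase electronic energy, counted from the first minimum, if nothing else is said. The step passes over a barrier that comes to 5.5 kcal/mol in electronic energy. The barrier belongs to one starting conformer. The end lies 23.4 kcal/mol below the start in electronic energy, which leaves 28.9 kcal/mol in electronic energy for the reverse step. The step then costs 5.9 kcal/mol as the free energy of activation at 298 K and one atmosphere (Grimme's treatment of low modes). The free energy of the step at 298 K comes to -22.1 kcal/mol. Thermal terms were taken from the potential without the correction. For the barrier in electronic energy the forecast was 15.0 kcal/mol, 9.5 kcal/mol too high. For end minus start in electronic energy the guess was -14.0 kcal/mol, 9.4 kcal/mol too high.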